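I start at the reactant end, with nothing changed yet. I have two molecules. One is the azide `N#CC[N:7]=[N+:3]=[N-:5]`. The other is the vinyl ester `CC(=O)O[CH:8]=[CH2:6]`. I read the labels with care. In the azide, N7 carries the cyanomethyl group. N3 is the middle nitrogen with the formal positive charge. N5 is the terminal nitrogen with the formal negative charge. In the alkene, C8 carries the acetoxy group. C6 is the methylene end.

Now the product, `CC(=O)O[C@@H:8]1[N:5]=[N:3][N:7](CC#N)[CH2:6]1`. It holds a ring of five atoms: C8, N5, N3, N7, C6. I compare it with the reactants. N7-C6 forms. N5-C8 forms. That makes two new bonds. C6-C8 drops to a single bond. N7-N3 drops to a single bond as well. The reacting atoms form a ring of five at the transition state.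

I write down what is open. Do the two new bonds change one by one or jointly? Where on the path does the transition state lie? How high is the barrier?

I need conventions, and I fix them now. On the bonds, the bond orders are of Wiberg's kind, in the IAO basis. On the energies, energies are given in electronic energy at B3LYP-D3(BJ)/def2-SVP in the gas phase, unless something else is named, and a barrier is counted from the complex of the two partners.

I walk the path from the reactant end toward the product end. I stop on the climb and look at the two gaps between the partners, nitrogen to carbon at each end of the azide. The calculation finds that at 24% of the stretch of the path in which the bonds change the electronic energy at B3LYP-D3(BJ)/def2-SVP in the gas phase is 16.3 kcal/mol above the complex of the two partners, with N7-C6 at 2.29 Å (bond order 0.16), N5-C8 at 2.37 Å (0.15).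

I want the position of the saddle point next. In the calculation, the transition state lies at 44% of the stretch of the path in which the bonds change. By a second criterion, judged by how far the bond changes have come, the transition state is early.

Now the height of the top. The computed path has a 19.8 kcal/mol barrier in electronic energy above the complex of the two partners at B3LYP-D3(BJ)/def2-SVP in the gas phase. On the same geometries, the other method yields a 23.3 kcal/mol barrier in electronic energy above the complex of the two partners at ωB97M-V/def2-TZVP//B3LYP-D3(BJ)/def2-SVP in the gas phase.

I go on, past the top, to the product end. The thing to look at there is again the pair of nitrogen-carbon contacts that close the ring, and where the energy stands against the starting complex. Here, at 97% of the stretch of the path in which the bonds change the electronic energy at B3LYP-D3(BJ)/def2-SVP in the gas phase is 13.2 kcal/mol below the complex of the two partners, with N7-C6 at 1.57 Å (bond order 0.91), N5-C8 at 1.61 Å (0.90).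

One question is still open, the sequence of the two new bonds. I have two stops with both bonds side by side, and the reader can inspect them. The full path settles the question directly: along the path N7-C6 and N5-C8 change together.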